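How high is the barrier here? To find out, begin with the drawing: `C1CCC(c2ccccc2)(c2ccccc2)C(=O)[N:4]1[CH2:7][C:2]([N:5]1[CH2:1]c2c(C[CH2:3]1)ccc(C(F)(F)F)c2)=[O:6]`. Start and end look alike on paper, and the part that moves is C2-N5. No bond forms or breaks: this is a rotation about the bond from carbon to nitrogen in a tertiary amide.

Now read what sits around that bond. C2 carries the carbonyl oxygen O6 and the methylene C7, and C7 leads on to N4, the nitrogen of a six-membered lactam. That lactam has two phenyl groups on the carbon beside its carbonyl. N5 belongs to a second six-membered ring, fused to a benzene ring that bears a trifluoromethyl group. Its two ring neighbours differ: C1 is a methylene attached directly to the benzene ring, while C3 is a methylene attached to a further methylene.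

The drawing leaves several things open for you. Which neighbour of N5 lies on the side of O6? What happens to N5 and to the bond itself along the way? Does the chain through C7 stay still? And what does all this cost? The energies and structures come from OrbMol v2, which is a neural network potential.

Take the side of O6 first. The side of O6 is held by C1 before the turn and by C3 after the turn. The torsion angle O6-C2-N5-C1 is about 0° before the turn, -70° at the saddle point and about -170° after the turn. Before the turn the torsion O6-C2-N5-C3 is about -170°, at the saddle point 57°, after the turn about -5°. At the transition state both groups on N5 lean toward O6, one on each face of the carbonyl plane.

What about N5? The sum of the three bond angles at N5 goes from 360° before the turn to about 335° at the transition state and to 359° after the turn.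

And the bond that turns? C2-N5 reads 1.43 Å in the transition state, against 1.36 Å before the turn and 1.36 Å after the turn. At the saddle point C2-O6 measures 1.20 Å; it is 1.22 Å before the turn and 1.22 Å after the turn.

Does the chain through C7 stay still? A turn about C2-C7 comes with the motion. Before the turn the torsion O6-C2-C7-N4 is about -75°, at the saddle point -6°, after the turn about -5°.

You now have the shape at all three points, and one note on the energies comes first. The potential imitates ωB97M-V with def2-TZVPD.

What, then, does the motion cost? Barriers start from the starting minimum, in gas-phase electronic energy, save where noted.

The path crosses a saddle point 17.8 kcal/mol above the start in electronic energy and carries a barrier of 16.6 kcal/mol in free energy at 298 K, Grimme's treatment of low modes. The barrier rests on a single starting conformer.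

And where does the step finish? The step ends 1.9 kcal/mol above its start in electronic energy. The free energy of the step at 298 K comes to 0.7 kcal/mol. That leaves 15.9 kcal/mol in electronic energy for the reverse step.

One path remains outside this walk. Only one of the two ways over the top was followed.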